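Read the groups off `C/[N+:8]([O-:4])=[CH:1]/c1cccc(Cl)c1.OC[C:7]#[CH:6]>>C[N:8]1[O:4][CH:6]=[C:7](CO)[C@H:1]1c1cccc(Cl)c1`. C1 carries one hydrogen and a phenyl ring with a chlorine in the meta position, and a double bond joins it to N8. N8 bears the positive charge, a methyl group and O4, which bears the negative charge. In the other molecule, C6 is the alkyne end with its hydrogen, and C7 carries the hydroxymethyl group.

As drawn, from left to right, this step is a 1,3-dipolar cycloaddition of a nitrone to an alkyne.

Which bonds change? C1-C7 forms, and O4-C6 forms. C1-N8 drops to a single bond. C7-C6 is drawn triple on the left and double on the right. The two new bonds close the five-membered ring of the drawn product, made up of C1, N8, O4, C6 and C7, and the hydroxymethyl group stays on C7.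

Where does the barrier to this step come from in the calculation? The saddle point and the minima on both sides were optimised at B3LYP-D3(BJ)/def2-SVP, and at the saddle point the reacting atoms form a ring of five atoms. Every other level named here is a single point on those geometries. For the energies, here the level is B3LYP-D3(BJ)/def2-SVP in the gas phase, energies are told in electronic energy and a barrier is measured from the separated molecules, save where something else is named. How high is the saddle point at the geometry's own level? This step faces a barrier that comes to 10.1 kcal/mol in electronic energy above the separated molecules at B3LYP-D3(BJ)/def2-SVP in the gas phase.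

What do the other levels give for this same saddle point? Taking them in turn, the first single point yields a barrier that comes to 17.7 kcal/mol in electronic energy above the separated molecules at B3LYP/6-31G(d)//B3LYP-D3(BJ)/def2-SVP in the gas phase. The second yields a barrier that comes to 11.2 kcal/mol in electronic energy above the separated molecules at M06-2X/6-31G(d)//B3LYP-D3(BJ)/def2-SVP in the gas phase. The third yields a barrier that comes to 15.2 kcal/mol in electronic energy above the separated molecules at ωB97X-D/6-311+G(d,p)//B3LYP-D3(BJ)/def2-SVP in the gas phase.

And what lies between the two sides of the step? The geometry's own level gives a -46.8 kcal/mol reaction energy in electronic energy between the separate, relaxed molecules of the two sides at B3LYP-D3(BJ)/def2-SVP in the gas phase. The first single point yields a -39.6 kcal/mol reaction energy in electronic energy between the separate, relaxed molecules of the two sides at B3LYP/6-31G(d)//B3LYP-D3(BJ)/def2-SVP in the gas phase. The second yields a -52.3 kcal/mol reaction energy in electronic energy between the separate, relaxed molecules of the two sides at M06-2X/6-31G(d)//B3LYP-D3(BJ)/def2-SVP in the gas phase. The third yields a -46.2 kcal/mol reaction energy in electronic energy between the separate, relaxed molecules of the two sides at ωB97X-D/6-311+G(d,p)//B3LYP-D3(BJ)/def2-SVP in the gas phase.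

How large is the shift in the barrier at each of these levels, set against the geometry's own? In electronic energy in the gas phase, the change from B3LYP-D3(BJ)/def2-SVP to B3LYP/6-31G(d)//B3LYP-D3(BJ)/def2-SVP raises the barrier, counted from the separated molecules, by 7.6 kcal/mol. For the second single point, in electronic energy in the gas phase, the change from B3LYP-D3(BJ)/def2-SVP to M06-2X/6-31G(d)//B3LYP-D3(BJ)/def2-SVP raises the barrier, counted from the separated molecules, by 1.1 kcal/mol. For the third, in electronic energy in the gas phase, the change from B3LYP-D3(BJ)/def2-SVP to ωB97X-D/6-311+G(d,p)//B3LYP-D3(BJ)/def2-SVP raises the barrier, counted from the separated molecules, by 5.1 kcal/mol.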